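`N#CC[C:3](CC#N)=[C:8]=O.C[C:4]#[CH:7]`

The bonds that change here join C3, C4, C7 and C8 of the reaction `N#CC[C:3](CC#N)=[C:8]=O.C[C:4]#[CH:7]>>C[C:4]1=[CH:7][C:8](=O)[C:3]1(CC#N)CC#N`. The step drawn here, read from left to right, is a [2+2] cycloaddition of a ketene with an alkyne to a cyclobutenone. The ketene `N#CC[C:3](=[C:8]=O)CC#N` has C3 doubly bonded to C8 and C8 doubly bonded to its oxygen; C3 carries two cyanomethyl groups, each a methylene carbon bearing a cyano group. The alkyne `[CH:7]#[C:4]C` is propyne: C4 carries the methyl group, and C7 is the terminal carbon with its hydrogen. Two bonds form, C3-C4 and C8-C7, so the alkyne end with the methyl group meets C3 and the end with the hydrogen meets C8. C3-C8 drops to a single bond. C7-C4, a triple bond in the alkyne, is a double bond in the product. In `C[C:4]1=[CH:7][C:8](=O)[C:3]1(CC#N)CC#N` these four carbons make a four-membered ring, in which C8 is a carbonyl carbon flanked by C3 and C7. A solvent model enters by single points alone, on the geometries optimised in the gas phase; barriers are heights above the separated molecules; all barriers rest on electronic energies from B3LYP-D3(BJ)/def2-SVP. For this step the calculation gives a barrier of 16.7 kcal/mol in the gas phase and of 14.7 kcal/mol in a conductor-like polarizable continuum model of acetonitrile, a shift of -2.0 kcal/mol with the change of medium. Among the steps counted for the class, 80 in all, the shift of the barrier has -1.7 kcal/mol as its median and -3.2 kcal/mol to -0.4 kcal/mol as the span of eight in ten; this step is one of the counted; it lies within that span. As for a further step of this class, take 1.7 kcal/mol off the value in the gas phase, and the result estimates that step's barrier in the conductor-like model of acetonitrile, the margin being 1.5 kcal/mol, the farthest that the span runs from its median; the margin is as wide as the shift scatters in the class and says nothing of a model's accuracy; more than half of the median shift is margin here (1.5 kcal/mol of 1.7 kcal/mol): the direction carries to a further step, the size much less so. On the present step 16.7 kcal/mol less 1.7 kcal/mol comes out at 15.0 kcal/mol, and the calculation in the conductor-like model of acetonitrile has 14.7 kcal/mol, so that 0.3 kcal/mol lies between the two, inside the margin; with nothing taken off the gap would be 2.0 kcal/mol.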